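The reactant end of the path, before any bond has started to change, holds one neutral molecule, a tetrazole carrying two substituents. With labels on its reacting atoms, the step as drawn is `C[c:2]1[n:3][n:6][n:8](-c2ccc(-c3ccoc3)cc2)[n:4]1>>C[C:2]#[N+:4][N-:8]c1ccc(-c2ccoc2)cc1.[N:3]#[N:6]`. As drawn, from left to right, this step is a loss of dinitrogen from a 2,5-disubstituted tetrazole to a nitrile imine.

Going round the five-membered ring of the reactant, one meets C2, N3, N6, N8 and N4, and then C2 again, so the ring holds one carbon and four nitrogens. C2 bears a methyl group. N8 bears a benzene ring, and that benzene ring carries, at the position para to N8, a furan ring attached through a carbon that is one atom removed from the furan oxygen. N3, N6 and N4 bear no substituent. The neighbours of C2 in the ring are N3 and N4, and the neighbours of N8 are N6 and N4. N4 thus stands between the two substituted ring atoms, while N3 and N6 form the bonded pair with no substituent on either.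

Two bonds of the ring break in this step: C2-N3 and N8-N6. No bond forms between atoms that were apart in the reactant. Cutting those two ring bonds takes N3 and N6 out of the ring as one unit, and that unit leaves as dinitrogen, drawn with a triple bond at N6-N3. The other three ring atoms open into a chain in which C2 is joined to N4 and N4 is joined to N8. In this chain C2-N4 is drawn as a triple bond, N4 carries a formal positive charge and N8 a formal negative charge. The methyl group stays on C2 at one end of the chain, and the benzene ring stays on N8 at the other, with the furan ring still attached to it. The step thus runs from one molecule to two, and the formal charges of the open chain cancel, as the neutral reactant requires.

At B3LYP-D3(BJ)/def2-SVP in the gas phase: electronic energies, counted from the minimum at the reactant end of the path; a bond's progress is the share made of its change in Wiberg bond order between the path's two ends. This step's barrier is 39.1 kcal/mol and its reaction energy +18.5 kcal/mol. The saddle point has C2-N3 at 1.78 Å (bond order 0.54) and N8-N6 at 2.19 Å (bond order 0.30). On the mean the two breaking bonds have come 68% of their way at the saddle point; the 74 steps of its class computed alike show a median of 68%, eight of ten between 67% and 71%: this step lies at that median. These steps split at their median reaction energy, +20.4 kcal/mol: the less uphill half has its saddle points at a median of 68%, the other half at 69%: within a point of each other: in this class the two halves do not part; this step is of the less uphill half. Three classes computed alike, in the order of their median reaction energies, each with that median and with the median of how far the bonds have come at its saddle points: a 1,3-dipolar cycloaddition of a diazo compound to an alkyne, 233 steps: -44.0 kcal/mol, 27%; a transfer of two hydrogens from formic acid to a carbonyl group, drawn as one step, 66 steps: -17.7 kcal/mol, 42%; this step's class, 74 steps: +20.4 kcal/mol, 68%. On a next step of this step's class allow for 3 points to either side of the class's median: eight of ten or more of its steps lie within that.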